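Across this step every bond stays in place: the triazole ring, the carbonyl group on its central nitrogen, the cyclohexyl group on the nitrogen beyond that carbonyl, and both dichlorophenyl rings all keep their connections. The molecule is `c1[cH:8][c:7](c(cc1Cl)Cl)-[c:10]1[c:9](-[c:4]2[cH:5]cc(c[c:2]2[Cl:1])Cl)[n:11]n([n:3]1)C(=O)NC1CCCCC1`, and the motion turns the ring of C4 about the C9-C4 bond, with the triazole as the fixed partner. No bond forms or breaks: this is a rotation around the bond that joins two aromatic rings, through the plane. Next to the axis, C2 bears a chlorine, C5 bears a hydrogen, C10 bears an aryl ring and N11 is bare. A neural network potential named OrbMol v2 supplied geometries and energies. In the flat form C10 lines up with C5, and N11 with C2.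

The forecaster first set aside the carbonyl group on the central nitrogen as too remote to matter, apart from a weak electronic pull toward conjugation. At the start it pictured the two neighbouring aryl rings as a propeller, with the ring on C4 held out of the triazole plane by its chlorine on C2 and by the aryl on C10, and it took that neighbour as pushing the twist beyond the one a lone ortho-chloroaryl ring adopts on an azole. It judged the specified passage the easier of the two possible ones, with the chlorine on C2 sliding past the bare N11, where the wide exterior angles of the triazole kept the contact moderate despite some lone-pair repulsion. On the other edge it saw H5 swing toward C10 and press against the ipso carbon and face of the neighbouring aryl, which had to rotate toward perpendicular and move its own ortho chlorine aside. It then weighed the conjugation gained at the transition state against the chlorine-nitrogen repulsion, the hydrogen-to-ring contact and the neighbour's adjustment, and it settled on a moderate barrier.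

The calculation follows the ring of C4 from one minimum through the saddle point to the other minimum, and its results are taken here in turn: the twist, the contacts on each edge, the junction, then the energies. The potential approximates ωB97M-V/def2-TZVPD. The angle between the two ring planes reads 6° in the transition structure, against about 50° at the start and about 55° at the end. For the twist at the start the forecast was 55°, about 5° too wide. The torsion angle C10-C9-C4-C2 is 174° at the saddle. Where C10 passes C5, C7···H5 closes to 2.38 Å in the transition structure. On the edge where N11 faces C2, the closest contact at the transition state is N11···Cl1 at 2.90 Å. The group joined through C10-C7 turns as well. C9-C4 passes from 1.47 Å at the start to 1.48 Å in the transition structure and to 1.47 Å at the end. The angle N11-C9-C4 goes from 124° at the start to 123° at the transition state and to 124° at the end. Counting starts at the starting form, with gas-phase electronic energy. The step carries a 4.4 kcal/mol barrier, with 2.7 kcal/mol for the reverse step. One starting conformer lies behind the barrier. The second minimum sits 1.7 kcal/mol above the first. On the barrier the forecaster said 6.5 kcal/mol, which is 2.1 kcal/mol too high. The passage with C10 facing C2 was not computed.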